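Student: Which bonds have to be made and broken in `CCC(C)(C)[CH:4]=[O+:3][BH3-:5]>>CCC(C)(C)[CH2:4][O:3][BH2:5]`, and what stands on each side of the step?

Tutor: The bond to be made is H5-C4, and the bond to be broken is B5-H5. As drawn, from left to right, this step is a hydride shift from boron to carbon in the Lewis adduct of a borane and a carbonyl compound. On the left stands `[BH3-:5][O+:3]=[CH:4]C(C)(C)CC`, a single molecule: an aldehyde whose oxygen, O3, is joined to boron. It carries two formal charges, plus on O3 and minus on B5. C4 is the aldehyde carbon, doubly bonded to O3, and the group it bears is a quaternary carbon with two methyl groups and an ethyl group. B5 holds three hydrogens, and H5 is one of them. On the right stands `[BH2:5][O:3][CH2:4]C(C)(C)CC`, also a single molecule, with no formal charge on any atom. C4-O3 drops to a single bond, and C4 is now a methylene carbon holding the former H5. B5 now has two hydrogens.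

The two reaction energies told here are taken between the reactant and the product, each at its lowest located minimum, as the product side's energy less the reactant side's; a single level serves throughout, B3LYP-D3(BJ)/def2-SVP in the gas phase, for geometries and harmonic frequencies too; throughout this class one molecule becomes another; each species counts as an ideal gas at 1 atm, 298.15 K. This step's reaction energy: -36.5 kcal/mol in electronic energy, -33.2 kcal/mol in free energy; the correction is +3.3 kcal/mol. By itself the entropy term is +1.1 kcal/mol: no molecule is gained or lost, so little free motion is traded for vibration or back; the remaining +2.2 kcal/mol of the correction comes from zero-point energy and thermal enthalpy. Class aside, over 14,077 computed steps in which one molecule becomes another, none larger than 26 non-hydrogen atoms, the middle one of the corrections is 0.0 kcal/mol; four in five stay between -1.7 kcal/mol and +2.8 kcal/mol; where no class is known, nothing is added to the electronic reaction energy; keep a margin of 2.8 kcal/mol. Among 253 counted steps of this class the median correction is +2.8 kcal/mol; +1.7 kcal/mol to +3.7 kcal/mol holds four in five; this step's own correction lies inside that range. On a further step of the class the estimate of the reaction energy in free energy is its electronic reaction energy plus 2.8 kcal/mol, give or take 1.1 kcal/mol, that range's farthest reach from its median; such a margin covers the correction alone and says nothing of how accurate either reaction energy is. This step by the coarser rule: -36.5 kcal/mol unchanged, against -33.2 kcal/mol from the calculation, a gap of 3.3 kcal/mol, outside that rule's margin of 2.8 kcal/mol. With the class's median instead, -36.5 kcal/mol plus 2.8 kcal/mol makes -33.7 kcal/mol, 0.5 kcal/mol away from the computed -33.2 kcal/mol, inside the class's margin of 1.1 kcal/mol; on this step the class's rule is the closer of the two.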